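A: Start with the ring in `O=[C:3]1[CH:6]=[CH:1][C@@:7]1(F)C(F)(F)F`. It has four carbons. C3 carries the carbonyl oxygen, C6 and C1 share the ring double bond, and C7 is bonded to both C1 and C3.

B: What sits on C7?

A: One fluorine and one trifluoromethyl group, both on that single carbon. C6 and C1 each carry one hydrogen, and C3 carries none.

B: Which bonds change?

A: C3-C7 breaks. C3-C6 rises to a double bond, C1-C7 rises to a double bond, and C6-C1 drops to a single bond. The ring is gone, and an open chain with a ketene at one end stands in its place.

B: Both paths change the very bonds you just named. Where is the fork?

A: In the geometry of the new alkene, which gives each path its name. On the E-alkene path the step is `O=[C:3]1[CH:6]=[CH:1][C@@:7]1(F)C(F)(F)F>>O=[C:3]=[CH:6]/[CH:1]=[C:7](/F)C(F)(F)F`, and on the Z-alkene path it is `O=[C:3]1[CH:6]=[CH:1][C@:7]1(F)C(F)(F)F>>O=[C:3]=[CH:6]/[CH:1]=[C:7](\F)C(F)(F)F`. The two drawings of the reactant are mirror images, and either enantiomer can take either path. In `O=[C:3]=[CH:6]/[CH:1]=[C:7](/F)C(F)(F)F` fluorine stands trans to C6 across C1-C7. In `O=[C:3]=[CH:6]/[CH:1]=[C:7](\F)C(F)(F)F` it stands cis to C6.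

B: What would one expect from the structures alone?

A: The forecaster reasoned that this was a conrotatory ring opening. It reasoned that one group on C7 would have to swing inward toward C6, while the other would swing outward. The forecaster expected that the inward group would end up cis to C6. The forecaster argued that fluorine would dislike the inward position, because its filled orbitals would repel the breaking bond and the growing pi system. It judged that the trifluoromethyl group would tolerate the inward position or even mildly favour it, because its low-lying antibonding orbitals could accept density from the breaking bond.

B: What would that mean for each path?

A: The E-alkene path should send the trifluoromethyl group inward and fluorine outward. The Z-alkene path should force fluorine inward and send the trifluoromethyl group outward. The forecaster expected that the two effects would stack into a gap between the barriers, with the E-alkene path lying below the other.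

B: The barriers, then.

A: Unless something else is named, an energy here is an electronic energy at ωB97M-V/def2-TZVP on geometries from B3LYP-D3(BJ)/def2-SVP in the gas phase, and a barrier is counted from the reactant at its lowest located minimum. The blind forecast that the E-alkene path would have the lower barrier holds: the barrier in electronic energy above the reactant at its lowest located minimum at ωB97M-V/def2-TZVP//B3LYP-D3(BJ)/def2-SVP in the gas phase on the Z-alkene path, 35.4 kcal/mol, is higher than that on the E-alkene path, 26.4 kcal/mol.

B: And the size of the gap?

A: The blind forecast of 9.0 kcal/mol for the gap by which the E-alkene path would lie below the other, both barriers taken in electronic energy above the reactant at its lowest located minimum at ωB97M-V/def2-TZVP//B3LYP-D3(BJ)/def2-SVP in the gas phase, came out exactly right, which counts as a hit.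

B: Put the two paths side by side.

A: The barrier in electronic energy above the reactant at its lowest located minimum at ωB97M-V/def2-TZVP//B3LYP-D3(BJ)/def2-SVP in the gas phase of the Z-alkene path lies 9.0 kcal/mol above that of the E-alkene path. The E-alkene path is favoured over the Z-alkene path, of the paths computed.

B: What do the two transition states look like?

A: Bond orders are Wiberg bond orders in the IAO basis and charges are IAO charges, at B3LYP-D3(BJ)/def2-SVP. As for their place along the path, the transition state is late in both paths.

B: Do the breaking of C3-C7 and the charges on C3 and C7 set them apart?

A: The two paths are about the same in the share of its change in bond order that C3-C7 has made, the charge on C3 and the charge on C7, all at the transition state.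

B: And the two products?

A: Each path ends at its own alkene. The reaction energy in electronic energy between the separate, relaxed molecules of the two sides at ωB97M-V/def2-TZVP//B3LYP-D3(BJ)/def2-SVP in the gas phase on the E-alkene path, -2.3 kcal/mol, is higher than that on the Z-alkene path, -5.6 kcal/mol.

B: Last, how do the two barriers stand at the level of the geometries?

A: The barrier in electronic energy above the reactant at its lowest located minimum at B3LYP-D3(BJ)/def2-SVP in the gas phase on the Z-alkene path, 31.9 kcal/mol, is higher than that on the E-alkene path, 22.6 kcal/mol.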